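In `N#C[CH2:1][C:8](=O)[CH:3]=[N+:6]=[N-:5]` the carbonyl carbon C8 carries two different neighbours. On one side stands the methylene carbon C1, which bears a cyano group. On the other stands C3, a carbon with one hydrogen and with the diazo unit N6-N5 attached through N6. The products are `N#C[CH2:1][CH:3]=[C:8]=O` and `[N:6]#[N:5]`. Reading one side against the other, C3-N6 breaks and the two nitrogen atoms leave as a molecule of their own. C1-C8 breaks, and C1-C3 forms, so the cyanomethyl group passes from the carbonyl carbon to its neighbour. C8-C3, drawn single in the reactant, rises to a double bond in the ketene, and N6-N5, drawn double, rises to a triple bond in dinitrogen. The oxygen stays on C8 throughout.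

The drawn structures leave the energetics open. How high is the saddle point above the diazoketone? How does the answer differ from one level of theory to another, when the saddle point and the minima on both sides are kept as optimised at one level and each further level is a single point on them? The convention comes before any value: barriers are counted from the reactant at its lowest located minimum; unless something else is named they are given in electronic energy, in the gas phase, at B3LYP-D3(BJ)/def2-SVP.

For the geometry's own level the calculation finds a barrier of 47.6 kcal/mol in electronic energy above the reactant at its lowest located minimum at B3LYP-D3(BJ)/def2-SVP in the gas phase. The step comes with a reaction energy in electronic energy between the separate, relaxed molecules of the two sides at B3LYP-D3(BJ)/def2-SVP in the gas phase that comes to -20.6 kcal/mol.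

The other levels are now taken in the order of their names, and two of them open the series as a pair. The first of them yields a barrier of 52.8 kcal/mol in electronic energy above the reactant at its lowest located minimum at PBE0-D3(BJ)/def2-SVP//B3LYP-D3(BJ)/def2-SVP in the gas phase; set against B3LYP-D3(BJ)/def2-SVP, PBE0-D3(BJ)/def2-SVP//B3LYP-D3(BJ)/def2-SVP raises the barrier, counted from the reactant at its lowest located minimum, by 5.2 kcal/mol, both in electronic energy in the gas phase. For the second of the pair, set against B3LYP-D3(BJ)/def2-SVP, PBE0-D3(BJ)/def2-TZVP//B3LYP-D3(BJ)/def2-SVP moves the barrier, counted from the reactant at its lowest located minimum, by 0.5 kcal/mol, which counts as about the same, both in electronic energy in the gas phase.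

Next come two entries of a second family. One of them returns a barrier of 41.0 kcal/mol in electronic energy above the reactant at its lowest located minimum at M06-2X/6-311+G(d,p)//B3LYP-D3(BJ)/def2-SVP in the gas phase, and set against B3LYP-D3(BJ)/def2-SVP, M06-2X/6-311+G(d,p)//B3LYP-D3(BJ)/def2-SVP lowers the barrier, counted from the reactant at its lowest located minimum, by 6.6 kcal/mol, both in electronic energy in the gas phase. Its companion has a barrier of 42.0 kcal/mol in electronic energy above the reactant at its lowest located minimum at M06-2X/def2-TZVP//B3LYP-D3(BJ)/def2-SVP in the gas phase, and set against B3LYP-D3(BJ)/def2-SVP, M06-2X/def2-TZVP//B3LYP-D3(BJ)/def2-SVP lowers the barrier, counted from the reactant at its lowest located minimum, by 5.5 kcal/mol, both in electronic energy in the gas phase.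

What of the reaction energy in this family? The corresponding entry is a reaction energy in electronic energy between the separate, relaxed molecules of the two sides at M06-2X/def2-TZVP//B3LYP-D3(BJ)/def2-SVP in the gas phase that comes to -30.1 kcal/mol.

For the one entry that remains, set against B3LYP-D3(BJ)/def2-SVP, ωB97X-D/def2-TZVP//B3LYP-D3(BJ)/def2-SVP lowers the barrier, counted from the reactant at its lowest located minimum, by 4.9 kcal/mol, both in electronic energy in the gas phase.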